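Which bonds have to be made and broken, and between which labelled atoms, in `C=C1[CH-:4][C@@H:8](O)[N+:5]1=C>>C=C(/[CH:4]=[CH:8]/O)[N:5]=C`?

A carbon-nitrogen bond breaks and a carbon-carbon single bond becomes a double bond: this step and the other members of its class, steps that start from one molecule, taken from a public data set and computed anew, share this pattern of bonds. Of a structure only the changing bonds, and which of them have an atom in common, decide on membership; 10 non-hydrogen atoms is the largest member's size.

What is the starting molecule? It is a four-membered ring of three carbons and one nitrogen, neutral overall and bearing two opposite formal charges. The ring runs N5, C8, C4 and one unlabelled carbon, and that carbon carries a methylene group outside the ring through a double bond.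

What sits at the reacting atoms? C8 is a stereocentre with a hydroxyl group and one hydrogen, joined to C4 and N5 by single bonds. C4 bears one hydrogen and the formal negative charge. N5 bears the formal positive charge and a double bond to another methylene group outside the ring.

Which bonds change? C8-N5 breaks, and the ring opens with it. C8-C4 rises to a double bond. No atoms that stood apart become bonded.

What is new in the product? It is an open chain. Across the new double bond, C4 and C8 each bear one hydrogen, and the hydroxyl group on C8 is drawn trans to the unlabelled carbon on C4. N5 has two neighbours, and neither N5 nor C4 carries a formal charge.

B3LYP-D3(BJ)/def2-SVP, gas phase, for energies, geometries and harmonic frequencies alike; in this class one molecule passes through the saddle point, and both barriers count from the minimum at the reactant end of the path. The energy that vibrations keep at absolute zero, the zero-point energy, differs between starting point and saddle point: that difference is added to the electronic barrier. This step's barrier goes from 4.4 kcal/mol in electronic energy to 3.9 kcal/mol with zero-point energy: by -0.5 kcal/mol. -1.1 kcal/mol is the median correction over 74 of the class's steps, and -1.4 kcal/mol to -0.7 kcal/mol holds four in five of them; the step told here lies over that range. Taking 1.1 kcal/mol off the electronic barrier of each of these steps gave the one with zero-point energy to within 0.4 kcal/mol in at least four cases in five: the margin to keep. Here: 3.3 kcal/mol with the median correction, 3.9 kcal/mol by the calculation: 0.6 kcal/mol apart, outside the margin.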